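Question: how high is the barrier of the reaction `C[C:8](C)=[S+:9][O-:5].CC[C:6](C(=O)OC)=[CH2:1]>>CC[C@:6]1(C(=O)OC)[O:5][S:9][C:8](C)(C)[CH2:1]1`, and in which kind of energy and from which starting point is that height counted?

C8 carries two methyl groups and a double bond to S9, and S9 carries the terminal O5. C6 carries an ethyl group, the methyl ester group and a double bond to C1, which is a methylene end. The step drawn here, read from left to right, is a 1,3-dipolar cycloaddition of a sulfine (a thiocarbonyl oxide) to an alkene. The new bonds C8-C1 and O5-C6 form, and a five-membered ring of C1, C6, O5, S9 and C8 closes. C8-S9 drops to a single bond, and so does C1-C6. The transition state is exo, with the ester carbonyl group s-cis to the reacting C1-C6 double bond.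

The forecaster reasoned that each new bond would involve a substituted centre and that C6 would become a quaternary carbon. It expected these centres to raise the barrier. It expected the conjugated ester to lower the electronic cost. It expected a soft dipole with a weak sulfur-oxygen linkage to need only an easy electronic reorganization. For the reaction energy, the forecaster reasoned that trading pi bonds for two sigma bonds would be strongly favourable, one of the two being a carbon-oxygen bond. It expected the weak sulfur-oxygen single bond in the ring and some lost conjugation of the ester to give part of that back.

As the convention of this answer, energies are given in electronic energy at ωB97M-V/def2-TZVP//B3LYP-D3(BJ)/def2-SVP in the gas phase, unless something else is named, and a barrier is counted from the separated molecules. The calculation finds an 18.5 kcal/mol barrier in electronic energy above the separated molecules at ωB97M-V/def2-TZVP//B3LYP-D3(BJ)/def2-SVP in the gas phase. For the height of the saddle point, the blind forecast of 19.0 kcal/mol for the barrier in electronic energy above the separated molecules at ωB97M-V/def2-TZVP//B3LYP-D3(BJ)/def2-SVP in the gas phase came out 0.5 kcal/mol too high, which counts as a hit.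

The answer now moves through the kinds of energy. Next on that ladder stands a 19.9 kcal/mol barrier in electronic energy with zero-point energy above the separated molecules at ωB97M-V/def2-TZVP//B3LYP-D3(BJ)/def2-SVP in the gas phase. Enthalpy follows with a 19.2 kcal/mol barrier in enthalpy above the separated molecules at ωB97M-V/def2-TZVP//B3LYP-D3(BJ)/def2-SVP in the gas phase.

The quantity that enters the rate of a step comes next: the height of the saddle point once the thermal motions of the molecules are counted as well. The first such value is a 33.9 kcal/mol barrier in free energy (harmonic, 1 atm) above the separated molecules at ωB97M-V/def2-TZVP//B3LYP-D3(BJ)/def2-SVP in the gas phase. The treatment of the low modes enters with a 34.2 kcal/mol barrier in free energy (low modes after Grimme, 1 atm) above the separated molecules at ωB97M-V/def2-TZVP//B3LYP-D3(BJ)/def2-SVP in the gas phase. The standard state enters with a 32.0 kcal/mol barrier in free energy (harmonic, 1 M) above the separated molecules at ωB97M-V/def2-TZVP//B3LYP-D3(BJ)/def2-SVP in the gas phase, and the two treatments combine in a 32.3 kcal/mol barrier in free energy (low modes after Grimme, 1 M) above the separated molecules at ωB97M-V/def2-TZVP//B3LYP-D3(BJ)/def2-SVP in the gas phase.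

The minimum at the reactant end of the path is a second starting point, and from it the saddle point shows a 25.8 kcal/mol barrier in electronic energy above the complex of the two partners at ωB97M-V/def2-TZVP//B3LYP-D3(BJ)/def2-SVP in the gas phase. With zero-point energy this zero carries a 26.3 kcal/mol barrier in electronic energy with zero-point energy above the complex of the two partners at ωB97M-V/def2-TZVP//B3LYP-D3(BJ)/def2-SVP in the gas phase. In enthalpy it carries a 25.2 kcal/mol barrier in enthalpy above the complex of the two partners at ωB97M-V/def2-TZVP//B3LYP-D3(BJ)/def2-SVP in the gas phase. The free energy from this zero shows a 29.2 kcal/mol barrier in free energy (harmonic, 1 atm) above the complex of the two partners at ωB97M-V/def2-TZVP//B3LYP-D3(BJ)/def2-SVP in the gas phase, and with the low modes after Grimme it shows a 28.0 kcal/mol barrier in free energy (low modes after Grimme, 1 atm) above the complex of the two partners at ωB97M-V/def2-TZVP//B3LYP-D3(BJ)/def2-SVP in the gas phase.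

The step leads to the ring. It has a reaction energy of -31.7 kcal/mol in electronic energy between the separate, relaxed molecules of the two sides at ωB97M-V/def2-TZVP//B3LYP-D3(BJ)/def2-SVP in the gas phase. The blind forecast of -27.0 kcal/mol for the reaction energy in electronic energy between the separate, relaxed molecules of the two sides at ωB97M-V/def2-TZVP//B3LYP-D3(BJ)/def2-SVP in the gas phase came out 4.7 kcal/mol too high. The path has a reaction energy of -23.5 kcal/mol in electronic energy between the minima at the two ends of the path at ωB97M-V/def2-TZVP//B3LYP-D3(BJ)/def2-SVP in the gas phase. The calculation also gives a reaction energy of -25.6 kcal/mol in electronic energy between the minima at the two ends of the path at B3LYP-D3(BJ)/def2-SVP in the gas phase.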